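Reading the drawing `C[Si](C)(C)O[C:5]1=[CH:9][C:4](=O)[C@H:8]1C>>C[Si](C)(C)O/[C:5](=[CH:8]\C)[CH:9]=[C:4]=O` from the left, a trimethylsilyloxy group sits on C5, a methyl group and one hydrogen sit on C8, a ketone oxygen sits on C4, and C9 carries one hydrogen. As drawn, from left to right, this step is an electrocyclic ring opening of a cyclobutenone to a vinylketene.

The left side, `C[C@@H:8]1[C:4](=O)[CH:9]=[C:5]1O[Si](C)(C)C`, is a four-membered ring ketone with one carbon-carbon double bond in the ring. C5 and C9 share that double bond, C4 is the carbonyl carbon, and C8 closes the ring by bonding to both C4 and C5. C8 has four different partners and is drawn as a stereocentre. The right side, `C/[CH:8]=[C:5](/[CH:9]=[C:4]=O)O[Si](C)(C)C`, has no ring: its carbon chain runs from the methyl group through C8, C5 and C9 to C4, which ends the chain as a ketene carbon. The one bond that is gone is C4-C8, and no bond forms between atoms that were unbonded on the left. C4-C9 rises to a double bond, C5-C8 rises to a double bond, and C9-C5 drops to a single bond. C4 now has two neighbours, C9 and oxygen, each joined by a double bond. C8 has become an alkene carbon with three partners, and its methyl group is drawn cis to the silyloxy oxygen across C5-C8.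

One set of geometries, optimised at B3LYP-D3(BJ)/def2-SVP, serves both levels; all energies are electronic energies in the gas phase; a reaction energy is the difference between the reactant and the product, each at its lowest located minimum. At M06-2X/def2-TZVP this step's reaction energy is 1.0 kcal/mol; at ωB97M-V/def2-TZVP it is 3.7 kcal/mol, a shift of +2.7 kcal/mol. In this class, with 919 steps counted, the median shift is +2.5 kcal/mol and eight of ten fall between +2.0 kcal/mol and +3.1 kcal/mol; this step, one of those counted, lies inside that span. For a further step in this class, the estimate of the reaction energy at ωB97M-V/def2-TZVP is the value at M06-2X/def2-TZVP plus 2.5 kcal/mol, allowing 0.6 kcal/mol, as far as that span reaches from the median; the margin tells how well the one level can stand in for the other in this class, not how accurate either is. Worked on this step, 1.0 kcal/mol plus 2.5 kcal/mol makes 3.5 kcal/mol, where ωB97M-V/def2-TZVP gives 3.7 kcal/mol; the two values lie 0.2 kcal/mol apart, inside the margin.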